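Start with two drawings on the board: `O=[CH:9][NH:6][C:10](O)=[O:4]>>[H]/[N:6]=[C:10](\O)[O:4][CH:9]=O` is the first reaction, `[NH:7]=[CH2:3].NN[NH:2][C:1](N)=O>>NN[NH:2][CH2:3][NH:7][C:1](N)=O` is the second reaction.

What goes into the first reaction? One molecule, `O=[CH:9][NH:6][C:10](=[O:4])O`, and nothing else. Walk along it from the left. A carbonyl oxygen sits on C9, and C9 also carries one hydrogen: a formyl group. C9 is bonded to N6, a nitrogen with one hydrogen of its own. N6 is bonded in turn to C10, and C10 bears a hydroxyl group and a doubly bonded oxygen, O4. So the nitrogen N6 stands between two carbonyl carbons, and the molecule is an open chain with no ring in it.

Now look at the right side, `[H]/[N:6]=[C:10](\O)[O:4][CH:9]=O`. The formyl group is still there, with its oxygen and its hydrogen, and it now hangs on O4. The hydroxyl group on C10 is untouched. N6 keeps its hydrogen, and C10 is its one remaining heavy-atom partner. Four changes take you from left to right. C9-O4 forms. N6-C9 breaks. N6-C10 rises to a double bond. C10-O4 drops to a single bond. That makes one bond formed, one broken, and two that change their order. The atoms C9, N6, C10 and O4 are the reacting atoms, and at the transition state they form a ring of four atoms. You can read the result as a swap of roles: on the left N6 links the two carbons, on the right O4 links them. The carbon-nitrogen double bond at C10 is new, and the carbon-oxygen double bond at C10 is gone. No atom is gained or lost, every hydrogen stays on the atom that held it, and one molecule comes out where one went in.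

The level is ωB97M-V/def2-TZVP on geometries from B3LYP-D3(BJ)/def2-SVP in the gas phase throughout; the first reaction's barriers are counted from the minimum at the reactant end of the path, the second's from the separated molecules.

Zero-point and thermal terms come from a frequency calculation at B3LYP-D3(BJ)/def2-SVP, at 298.15 K.

For the first reaction, in kcal/mol: 47.5 in electronic energy, 45.7 with zero-point energy, 45.4 as an enthalpy, 46.1 as a free energy (harmonic, 1 atm), 46.1 as a free energy (low modes after Grimme, 1 M).

What goes into the second reaction? Two molecules, `[CH2:3]=[NH:7]` and `NN[NH:2][C:1](N)=O`. The one with two heavy atoms has the methylene end C3 and the nitrogen N7, joined by a double bond, and N7 carries one hydrogen. The other is a chain of three nitrogen atoms that ends at N2, and N2 is bonded to the carbonyl carbon C1. C1 also bears an amino group and its carbonyl oxygen. At the other end of the nitrogen chain sits a second amino group, and the middle nitrogen and N2 carry one hydrogen each.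

On the right side stands a single molecule, `NN[NH:2][CH2:3][NH:7][C:1](N)=O`. Follow it from the nitrogen chain: N2 is now bonded to C3, C3 to N7, and N7 to C1. The two atoms of the double-bonded molecule have entered the link between N2 and C1. C3 keeps its two hydrogens, N7 its one, N2 its one. Again you count four changes. C3-N2 forms. N7-C1 forms. N2-C1 breaks. C3-N7 drops to a single bond. So two bonds form, one breaks, and one changes its order. Here too the reacting atoms, N2, C1, N7 and C3, form a ring of four atoms at the transition state. The carbon-nitrogen double bond of the left side has no counterpart on the right: the one double bond of the product is in the carbonyl group at C1. The amino group on C1 and the carbonyl oxygen come through untouched, and so does the chain of three nitrogens, which now ends on a methylene group. All the atoms of both molecules end up in the one product.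

For the second reaction, in kcal/mol: 40.9 in electronic energy, 42.8 with zero-point energy, 41.6 as an enthalpy, 54.7 as a free energy (harmonic, 1 atm), 53.0 as a free energy (low modes after Grimme, 1 M).

The first reaction starts from a lone molecule, the second reaction from a pair.

Moving the standard state from 1 atm to 1 M lowers the free-energy barrier by 1.9 kcal/mol at 298.15 K (RT ln 24.46) where two molecules become one saddle point, as in the second reaction, and leaves it as it is where one species goes in, as in the first reaction.

What is left of the last step once the standard state is set aside, 0.0 in the first reaction and +0.2 kcal/mol in the second, is the low modes' treatment after Grimme.

Lay the two drawings next to each other. In each, a carbonyl carbon leaves one nitrogen for a new partner: in the first reaction the formyl carbon moves from a nitrogen to an oxygen, in the second reaction the carbonyl carbon moves from one nitrogen to another. In each a carbon-nitrogen bond breaks, and in each the reacting atoms form a ring of four atoms. Now the contrasts. The first reaction reshuffles its atoms within one molecule; the second reaction joins two molecules into one. The first reaction ends with a carbon-nitrogen double bond that it did not start with; the second reaction starts with one and ends without it. Two new bonds appear in the second reaction, one in the first. No molecule in either drawing holds a ring, on either side of the arrow.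

Back on the left of the arrows, two molecules go into the second reaction, one into the first reaction; in neither is a hydrogen among the atoms whose bonds form or break.

Now set the rearranged molecule beside the joined pair, and the first reaction's barrier is the higher by 6.6 kcal/mol in electronic energy and the lower by 6.9 kcal/mol in free energy (low modes after Grimme, 1 M): the two have changed places.

Both drawings carry a carbonyl carbon to a new partner through a ring of four atoms, one within a single molecule and one between two molecules.

The gap between the two barriers, the first reaction's less the second's, is +6.6 kcal/mol in electronic energy and -6.9 kcal/mol in free energy (low modes after Grimme, 1 M): a change by -13.5 kcal/mol, made up of -3.7 from zero-point energy, +0.9 from the step to enthalpy, -12.4 from the step to free energy and +1.7 kcal/mol from the last step.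

The largest of the four parts is that of the step to free energy; what the step to free energy gives, the last step takes back in part.

For the molecule that rearranges and the pair that joins, going from enthalpy to free energy (harmonic, 1 atm) moves the second reaction's barrier by +13.1 and the first reaction's by +0.7 kcal/mol: the second reaction's step is the higher by 12.4 kcal/mol.

In the first reaction one molecule is still one structure at its saddle point.

The first reaction's step from enthalpy to free energy (harmonic, 1 atm), +0.7 kcal/mol, by its parts: 0.0 from translation, +0.2 from rotation, +0.5 kcal/mol from vibrations.

In the second reaction two molecules are one structure at the saddle point.

Of the second reaction's step of +13.1 kcal/mol from enthalpy to free energy (harmonic, 1 atm), translation gives +10.5, rotation +4.9, the vibrations -2.3 kcal/mol.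

Read across the lone molecule and the pair, and of the two steps from enthalpy to free energy, the motion of whole molecules (translation and rotation) gives +15.4 in the second reaction and +0.2 kcal/mol in the first reaction: in the second reaction the vibrations give back a part of what the lost motion costs.

Our two drawings hold one reaction from a pair and one from a lone molecule, and the step from enthalpy to free energy is the higher for the reaction from two molecules, as in 100 of 100 pairs of this kind.

Where two molecules must meet, the saddle point has less freedom of motion than the separate molecules; the entropy lost, times the temperature, adds to the free-energy barrier.

Across the rearranged molecule and the joined pair, the step that moves the barrier most is the step from electronic energy to electronic energy with zero-point energy in the first reaction (-1.8 kcal/mol) and the step from enthalpy to free energy (harmonic, 1 atm) in the second (+13.1 kcal/mol).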